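In `O=[C:6]=[CH:4]Br.FC(F)[CH:9]=[O:2]>>O=[C:6]1[C@H:4](Br)[C@H:9](C(F)F)[O:2]1`, C4-C9 and C6-O2 have to form and C4-C6 and C9-O2 each drop to a single bond: what does that take, and how far does the barrier of this step depend on the kind of calculation?

The step drawn here, read from left to right, is a [2+2] cycloaddition of a ketene with a carbonyl compound to a beta-lactone.

Take the two molecules in turn. The ketene is `O=[C:6]=[CH:4]Br`, and its central carbon is C6. C6 holds two double bonds: one to an oxygen that carries no label and stays out of the changes, the other to C4. C4 is the end carbon of that chain, and it bears one bromine and one hydrogen. The carbonyl compound is `[O:2]=[CH:9]C(F)F`, difluoroacetaldehyde. Its carbonyl carbon is C9, double-bonded to O2, and C9 bears one hydrogen and the difluoromethyl group. Each molecule brings one double bond to the reaction: C4-C6 from the ketene, C9-O2 from the aldehyde.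

Now pair the atoms. C4 joins C9 in a new carbon-carbon bond, and C6 joins O2 in a new carbon-oxygen bond. C4-C6 drops to a single bond, and C9-O2 drops to a single bond. The bromine and the two fluorines keep the bonds they came with.

The product `O=[C:6]1[O:2][C@@H:9](C(F)F)[C@H:4]1Br` holds a new four-membered ring through C4, C9, O2 and C6. C6 is now a lactone carbonyl carbon, bonded to its exocyclic oxygen, to C4 and to O2. C4 and C9 are now ring stereocentres, C4 with the bromine and C9 with the difluoromethyl group.

Geometries from B3LYP-D3(BJ)/def2-SVP; on them electronic energies in the gas phase, barriers from the separated molecules.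

At M06-2X/def2-TZVP this step's barrier is 19.7 kcal/mol, at ωB97M-V/def2-TZVP 18.5 kcal/mol: a move by -1.2 kcal/mol.

For that change the class's median is -0.9 kcal/mol over 357 steps computed alike; eight of ten lie between -1.3 kcal/mol and 0.0 kcal/mol; this step lies inside that span.

Add the class's median to a barrier at M06-2X/def2-TZVP: in eight of ten or more of these steps the sum lay within 0.9 kcal/mol of the barrier at ωB97M-V/def2-TZVP; on a next step of the class allow for as much.

For this step the sum is 18.8 kcal/mol and the barrier at ωB97M-V/def2-TZVP 18.5 kcal/mol: 0.3 kcal/mol apart, within the allowance.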